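The reaction `C[CH2:3][C:2](C)(O)[OH:9].[O:1]=[NH:6]>>C[CH2:3][NH:6][OH:1].C[C:2](O)=[O:9]` joins two partners. In `C[CH2:3][C:2](C)(O)[OH:9]` the carbon C2 carries a methyl group, two hydroxyl groups and an ethyl group, and C3 is the methylene carbon of that ethyl group. One of the hydroxyl groups consists of O9 and H9. The other partner, `[O:1]=[NH:6]`, holds a nitrogen-oxygen double bond between N6 and O1, and N6 bears one hydrogen. Four bonds are made or lost as drawn. C3-N6 forms and O1-H9 forms, while C3-C2 breaks and O9-H9 breaks. C2-O9 rises to a double bond and N6-O1 drops to a single bond. The products are `C[CH2:3][NH:6][OH:1]`, in which the ethyl group sits on nitrogen, and `C[C:2](=[O:9])O`. At the transition state the reacting atoms C3, C2, O9, H9, O1 and N6 form a ring of six atoms.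

From the structures alone, the forecaster reasoned that the two sides of this ring are unequal. It reasoned that H9 lies between two oxygens from the outset, so that its passage to O1 should be cheap. The forecaster thought that negative charge left on O9 would then push toward C2 and would weaken the link to C3. Moving a saturated carbon from carbon to nitrogen was expected to be the demanding part, since C3 should overlap poorly with both neighbours on the way. The forecaster therefore expected the proton to cross before the carbon-carbon bond gives way, and it expected a path in two stages over one saddle point. The forecaster judged that the saddle would be set by the carbon-carbon cleavage and would sit in the middle of the bond changes. The barrier was expected to be high despite the gain from making a carboxylic acid.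

Two conventions are needed to follow the computed path: by bond order is meant the Wiberg bond order in the IAO basis, by charge the IAO charge, and energies are given in electronic energy at B3LYP-D3(BJ)/def2-SVP in the gas phase, unless something else is named, and a barrier is counted from the complex of the two partners.

The place to look at on the climb is the top, where the carbon side of the ring and the proton side can be read next to each other: 25% into the stretch of the path in which the bonds change, the electronic energy at B3LYP-D3(BJ)/def2-SVP in the gas phase stands at 44.3 kcal/mol above the complex of the two partners; C3-N6 is 2.26 Å long (bond order 0.35), O1-H9 is 1.60 Å long (0.15), C3-C2 is 2.23 Å long (0.39), O9-H9 is 1.01 Å long (0.70). As for the location of the saddle point, the transition state lies at 26% of the stretch of the path in which the bonds change. On position: the blind forecast that the transition state would be central does not hold: judged by how far the bond changes have come, the transition state is early. Among the carbon bonds and the proton bonds there, at the transition state, C3-C2 is further along than O1-H9.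

How high is this top? The optimised structures yield a barrier of 44.2 kcal/mol in electronic energy above the complex of the two partners at B3LYP-D3(BJ)/def2-SVP in the gas phase. A single-point energy on the same geometries gives a barrier of 57.7 kcal/mol in electronic energy above the complex of the two partners at ωB97M-V/def2-TZVP//B3LYP-D3(BJ)/def2-SVP in the gas phase. The blind forecast of 50.0 kcal/mol for the barrier in electronic energy above the complex of the two partners at B3LYP-D3(BJ)/def2-SVP in the gas phase came out 5.8 kcal/mol too high.

Beyond the top the proton H9 is what remains to be watched, between O9 and O1, and so is the distance from C3 to N6: 75% into the stretch of the path in which the bonds change, the electronic energy at B3LYP-D3(BJ)/def2-SVP in the gas phase stands at 26.5 kcal/mol below the complex of the two partners; C3-N6 is 1.54 Å long (bond order 0.92), O1-H9 is 1.06 Å long (0.60), C3-C2 is 2.80 Å long (0.00), O9-H9 is 1.41 Å long (0.27).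

The sequence of the bond changes can now be stated. For the carbon-carbon bond, C3-C2 is half changed at 22% of the stretch of the path in which the bonds change; for the new bond to the proton, O1-H9 is half changed at 65% of that stretch. Regarding the bond that releases the proton, along the path C3-C2 changes before O9-H9. Turning to the sequence of proton and carbon: the blind forecast that O1-H9 would change before C3-C2 along the path does not hold: along the path O1-H9 lags behind C3-C2. Concerning the shape of the path, the forecast that the path would run in two stages does not hold: the path runs in one stage.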